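The question is how the step `O=[S@@:4]1[CH2:2][CH:6]=[CH:9][C@H:3](c2ccncc2)[O:8]1>>O=[S:4]=[O:8].c1cc(/[CH:3]=[CH:9]\[CH:6]=[CH2:2])ccn1` runs from its reactant end to its product end, where its transition state lies and how high its barrier is.

The reactant `O=[S@@:4]1[CH2:2][CH:6]=[CH:9][C@H:3](c2ccncc2)[O:8]1` is a six-membered ring. S4 carries an oxygen outside the ring by a double bond, and inside the ring it is bonded to C2 and O8. C2 is a methylene carbon with two hydrogens, and its other neighbour is C6. O8 leads from S4 to C3, which carries one hydrogen and the pyridyl group. The pyridine nitrogen is not one of the reacting atoms. C6 and C9 are the two carbons of the ring's double bond, C6 next to C2 and C9 next to C3. S4 and C3 are both drawn as stereocentres.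

Reading across the arrow, C2-S4 and C3-O8 break, and this frees `O=[S:4]=[O:8]` and leaves `[CH2:2]=[CH:6]/[CH:9]=[CH:3]\c1ccncc1`. C2-C6 and C9-C3 rise to double bonds, C6-C9 drops to a single bond, and O8-S4 rises to a double bond. The step drawn here, read from left to right, is a retro-hetero-Diels-Alder loss of sulfur dioxide from a sultine to a diene.

The drawing leaves three things open: where on the path the transition state lies, how far the two breaking bonds have changed there, and how high it stands. What follows is electronic energy at B3LYP-D3(BJ)/def2-SVP in the gas phase wherever nothing else is named, with each barrier counted from the minimum at the reactant end of the path. This step's numbers are for its exo transition state. Bond orders are Wiberg bond orders in the IAO basis and charges are IAO charges. Along the path the bonds change in one stage.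

On the climb, C2-S4 and C3-O8 are the bonds to watch, and the calculation finds that at 24% of the stretch of the path in which the bonds change the electronic energy at B3LYP-D3(BJ)/def2-SVP in the gas phase is 13.9 kcal/mol above the minimum at the reactant end of the path, with C2-S4 at 2.14 Å (bond order 0.62), C3-O8 at 1.74 Å (0.67).

Where does the transition state lie? The transition state lies at 42% of the stretch of the path in which the bonds change.

How far have C2-S4 and C3-O8 changed at that point, taken over both bonds? The two breaking bonds have made 55% of their change in bond order at the transition state, on average: by that measure (under 40% early, over 60% late) it is central; where it lies on the way, in per cent of the stretch, is another measure.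

How high is the barrier? The calculation gives a barrier of 18.9 kcal/mol in electronic energy above the minimum at the reactant end of the path at B3LYP-D3(BJ)/def2-SVP in the gas phase. Beside it stands a barrier of 24.9 kcal/mol in electronic energy above the minimum at the reactant end of the path at ωB97M-V/def2-TZVP//B3LYP-D3(BJ)/def2-SVP in the gas phase.

The same two bonds, C2-S4 and C3-O8, come up once more on the descent, where at 98% of the stretch of the path in which the bonds change the electronic energy at B3LYP-D3(BJ)/def2-SVP in the gas phase is 8.9 kcal/mol above the minimum at the reactant end of the path, with C2-S4 at 2.75 Å (bond order 0.10), C3-O8 at 2.59 Å (0.04). The point at 98% of that stretch is not the path's end: its energy stands 2.9 kcal/mol above the minimum at the product end of the path. In the calculation the step has a reaction energy in electronic energy between the minima at the two ends of the path at B3LYP-D3(BJ)/def2-SVP in the gas phase that comes to 6.0 kcal/mol.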